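Student: How does `C=C(C)CCOO` come apart into `C=C` and `C=C(C)OO`, and what does the saddle point look like?

Look at the drawing with its labels, `C=[C:7](C)[CH2:2][CH2:4][O:3]O>>[CH2:4]=[CH2:2].C=[C:7](C)[O:3]O`. C7 is an alkene carbon that carries a terminal methylene group, a methyl group and the chain carbon C2. C2 is bonded to C4, and C4 bears O3, the inner oxygen of the hydroperoxy group. In the products O3 sits on C7, and C2 and C4 have left as a two-carbon alkene. So C7-O3 forms, C2-C7 breaks and C4-O3 breaks, while C4-C2 rises to a double bond. The four reacting atoms C7, C2, C4 and O3 make a ring of four atoms at the transition state.

What would one say from the structures alone? The forecaster reasoned that a four-membered cyclic arrangement offers poor overlap, so it expected a barrier above those of hydrogen transfers or six-centre processes. It thought that the methyl and methylene groups on C7 should help that carbon take up the oxygen. The forecaster argued that the weak oxygen-oxygen bond beside O3 would ease pulling O3 off C4. It expected C4-O3 to be stretched at the saddle point and C7-O3 to be still long and weak, with the old carbon-oxygen bond further along than the new one.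

The RGD1 data set reports no path followed from this saddle point at a DFT level; it assigned the saddle point to this reaction with a trained classifier. The saddle point and the energies are the set's: electronic energies at B3LYP-D3/TZVP in the gas phase, each side as the set optimised it, each molecule on its own. Ours, at B3LYP-D3(BJ)/def2-SVP on the set's geometries, are the bond orders (Wiberg, IAO basis) and the IAO charges.

The optimised saddle point shows 1.64 Å for C7-O3 and 1.77 Å for C2-C7 and 1.93 Å for C4-O3 at the transition state. For the new carbon-oxygen bond, the forecast of 2.15 Å for C7-O3 came out 0.51 Å too long. The forecast of 2.05 Å for C4-O3 came out 0.12 Å too long, which counts as a hit.

How far has each bond come? In terms of bond order, C7-O3 has made 61% of its change in bond order, and C4-O3 has made 56% of its change in bond order. The carbon-carbon bond is another matter: C2-C7 has made 34% of its change in bond order. Comparing within the one picture, C7-O3 is further along than C2-C7 at the transition state, and at the transition state, C4-O3 is further along than C2-C7. As to the two bonds at oxygen: the blind forecast that C4-O3 would be further along than C7-O3 at the transition state stays open: the calculation does not settle it. Over all three, the three forming and breaking bonds have made 50% of their change in bond order on average at the transition state, and this is a central transition state.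

Now the energies. The calculation finds a barrier of 78.9 kcal/mol above the reactant. On that height, the blind forecast of 52.0 kcal/mol for the barrier came out 26.9 kcal/mol too low. Setting the two sides against each other gives a 21.3 kcal/mol reaction energy. The way back has a reverse barrier of 57.7 kcal/mol above the separate products.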